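The forecaster could see the structures, the bonds that change, the level and the medium. It could see no number of the calculation.

What is drawn? The step runs `CC[C:3]#[N+:9][CH2-:7].CCOC(=O)[C:8]#[CH:4]>>CCOC(=O)[C:8]1=[CH:4][C:3](CC)=[N:9][CH2:7]1`.

As drawn, from left to right, this step is a 1,3-dipolar cycloaddition of a nitrile ylide to an alkyne.

Partner A is `[CH2-:7][N+:9]#[C:3]CC`, which bears C3, C7 and N9, and partner B is `[CH:4]#[C:8]C(=O)OCC`, which bears C4 and C8. In partner A, C3 carries the ethyl group and is triple-bonded to N9, which bears a formal positive charge, and C7 is a methylene end with a formal negative charge. In partner B, C8 carries the ester group and C4 is the terminal alkyne carbon, with its one hydrogen. Two bonds form, C3-C4 and C7-C8. The product `CCOC(=O)C1=CC(CC)=NC1` holds a five-membered ring. The triple bond of partner B appears there as a double bond, and the nitrogen ends up doubly bonded to the carbon that bears the ethyl group.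

How high should the barrier be? From these structures one would expect a high-lying occupied orbital on partner A; the forecaster put its density mainly on C7, probably mistakenly, since in a simple nitrile ylide that orbital is usually largest on the nitrile carbon, here C3. The forecaster reasoned that the ester-conjugated alkyne would offer a low-lying vacant orbital. It judged that this match should ease the climb. The forecaster argued that placing C7 on C8 would cost something, since the vacant orbital should be concentrated on C4.

How long should the two new contacts be at the saddle point? The forecaster expected C7-C8 to be the shorter of the two, since on the same, probably mistaken, premise it took C7 rather than C3 for the most nucleophilic carbon. It expected C3-C4 to stay longer because the ethyl group on C3 should encumber that carbon.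

And where on the path should the saddle point lie? The forecaster concluded that an easy climb into a strongly exothermic ring closure would put it early. It pictured a structure still close to the separated reactants, with both partners only slightly bent.

Now to the energies. Unless something else is named, an energy here is an electronic energy at ωB97M-V/def2-TZVP on geometries from B3LYP-D3(BJ)/def2-SVP in the gas phase and a barrier is counted from the separated molecules. For the whole step the calculation arrives at a reaction energy that comes to -103.6 kcal/mol in electronic energy between the separate, relaxed molecules of the two sides at ωB97M-V/def2-TZVP//B3LYP-D3(BJ)/def2-SVP in the gas phase.

How high is the climb? The path has a single stage. On this path the calculation finds a barrier of 5.1 kcal/mol in electronic energy above the complex of the two partners at ωB97M-V/def2-TZVP//B3LYP-D3(BJ)/def2-SVP in the gas phase. For the same saddle point there is also a barrier of 1.2 kcal/mol in electronic energy above the separated molecules at ωB97M-V/def2-TZVP//B3LYP-D3(BJ)/def2-SVP in the gas phase. The blind forecast of 9.0 kcal/mol for the barrier in electronic energy above the separated molecules at ωB97M-V/def2-TZVP//B3LYP-D3(BJ)/def2-SVP in the gas phase proved 7.8 kcal/mol too high.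

What does reaching the saddle point cost each partner? The electronic distortion energy of partner B at B3LYP-D3(BJ)/def2-SVP in the gas phase, 3.9 kcal/mol, is smaller than that of partner A, 5.6 kcal/mol. Set against that cost stands an electronic interaction energy of -11.8 kcal/mol between the two distorted partners at the transition state at B3LYP-D3(BJ)/def2-SVP in the gas phase.

Which pairing of orbitals has the narrower gap? The gap from the HOMO of partner A to the LUMO of partner B at B3LYP-D3(BJ)/def2-SVP, 3.9 eV, is smaller than the gap from the HOMO of partner B to the LUMO of partner A at B3LYP-D3(BJ)/def2-SVP, 7.7 eV.

By bond order is meant the Wiberg bond order in the IAO basis, by charge the IAO charge, at B3LYP-D3(BJ)/def2-SVP. How much charge has moved at the saddle point? Partner A has given up 0.20 e of charge at the transition state, and partner B has taken up 0.20 e of charge at the transition state.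

What do the two new contacts measure? The optimised structure has C3-C4 measuring 2.37 Å at the transition state. The forecast of 2.55 Å for C3-C4 proved 0.18 Å too long. For the other contact the calculation shows C7-C8 measuring 2.74 Å. The forecast of 2.25 Å for C7-C8 proved 0.49 Å too short. At the close of the path the ring has C3-C4 measuring 1.48 Å at the product end of the path and C7-C8 measuring 1.50 Å.

How far has the bonding come at the saddle point? The structure there carries a C3-C4 bond order of 0.22 at the transition state and a C7-C8 bond order of 0.11. Within the partners it shows a C4-C8 bond order of 2.61 and a C7-N9 bond order of 1.53. C3-C4 has made 18% of its change in bond order, and C7-C8 has made 10% of its change in bond order. The two forming bonds have made 14% of their change in bond order on average. The calculation also assigns a synchronicity of 0.70 at the transition state. The blind forecast that the transition state would be early holds: the transition state is early.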